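How much of this step can a person work out from the drawing alone?

Let us begin with what the forecaster could see: the structures, the bonds that change, the level and the medium. It could see no number of the calculation. The step in front of it was `C[C:1](C)=[S+:7][O-:8].C[C:4]#[CH:3]>>C[C:1]1(C)[S:7][O:8][C:4](C)=[CH:3]1`. The step drawn here, read from left to right, is a 1,3-dipolar cycloaddition of a sulfine (a thiocarbonyl oxide) to an alkyne. Partner A is `C[C:1](C)=[S+:7][O-:8]`, which bears C1, S7 and O8, and partner B is `[CH:3]#[C:4]C`, which bears C3 and C4.

Read the drawing slowly. C1 carries two methyl groups and is doubly bonded to S7, which carries O8. In the other molecule, C3 is the terminal carbon with its hydrogen, and C4 carries one methyl group. Two bonds form, C1-C3 and O8-C4, and these close a five-membered ring made of C1, S7, O8, C4 and C3. C1-S7 drops to a single bond, and the triple bond C3-C4 becomes the double bond of the ring.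

Now follow the forecaster's thinking. The forecaster reasoned that neither partner was strongly activated. It thought that the alkyne had to bend out of its linear shape. It expected the two methyl groups on C1 to get in the way of the approach, and it inferred the height of the barrier from those three points. The forecaster reasoned that these methyl groups would leave C1-C3 the longer of the forming bonds. The small oxygen end should make a shorter contact with C4, and the methyl group on C4 should help that contact. The forecaster assumed that both bonds would still be beyond their final lengths and that the triple bond would be only partly distorted. It concluded that the transition state would be central.

Now let us go through the calculation, one item at a time. The path has a single stage, and the saddle point on it has a single imaginary frequency of 447i cm-1.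

Take the carbon-carbon contact. The optimised structure has C1-C3 measuring 2.15 Å at the transition state. The forecast of 2.30 Å for C1-C3 is 0.15 Å longer than the calculated value and counts as a hit.

The oxygen end comes next, with O8-C4 measuring 2.26 Å. The forecast of 2.10 Å for O8-C4 is 0.16 Å shorter than the calculated value. The guess that C1-C3 would be the longer of the forming bonds does not hold: at the transition state it is the shorter.

For comparison, the closed ring has C1-C3 measuring 1.51 Å at the product end of the path and O8-C4 measuring 1.36 Å.

Next, how far have the bonds come? The bond orders are of Wiberg's kind, in the IAO basis and the charges are IAO charges, at B3LYP-D3(BJ)/def2-SVP. The two new bonds show a C1-C3 bond order of 0.37 at the transition state and an O8-C4 bond order of 0.25. The bonds already present in the partners carry a C1-S7 bond order of 1.27, a C3-C4 bond order of 2.47 and an S7-O8 bond order of 1.15. C1-C3 has covered 37% of the way to its product bond order, and O8-C4 has covered 24% of the way to its product bond order. On average the two forming bonds stand at 30% of their change in bond order. The blind forecast that the transition state would be central does not hold: the transition state is early.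

That leaves the energy, so let me fix the terms. What follows is electronic energy at ωB97M-V/def2-TZVP on geometries from B3LYP-D3(BJ)/def2-SVP in the gas phase wherever nothing else is named, with each barrier counted from the complex of the two partners. The whole step comes with a reaction energy in electronic energy between the minima at the two ends of the path at ωB97M-V/def2-TZVP//B3LYP-D3(BJ)/def2-SVP in the gas phase that comes to -44.0 kcal/mol.

For the climb itself, look at what each partner pays to reach its shape at the saddle point: the electronic distortion energy of partner B at B3LYP-D3(BJ)/def2-SVP in the gas phase, 9.4 kcal/mol, is smaller than that of partner A, 16.5 kcal/mol. The 16.5 kcal/mol of electronic energy to distort partner A, the 9.4 kcal/mol of electronic energy to distort partner B and the electronic interaction energy of -11.7 kcal/mol between them add up to the barrier of 14.2 kcal/mol in electronic energy above the separated molecules at B3LYP-D3(BJ)/def2-SVP in the gas phase.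

Counted from the complex of the two partners, the calculation gives a 28.4 kcal/mol barrier in electronic energy above the complex of the two partners at ωB97M-V/def2-TZVP//B3LYP-D3(BJ)/def2-SVP in the gas phase. The blind forecast of 19.5 kcal/mol for the barrier in electronic energy above the complex of the two partners at ωB97M-V/def2-TZVP//B3LYP-D3(BJ)/def2-SVP in the gas phase lies 8.9 kcal/mol under the calculated value.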